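What has to happen in `O=[CH:9][NH:4]C[CH:8]=[O:1]>>O=[CH:9][O:1][C@H:8]1C[NH:4]1`, and how far does its barrier depend on the kind of calculation?

Start with the bonds: C8-N4 and O1-C9 have to be made, N4-C9 has to be broken, and O1-C8 drops to a single bond. Steps of two public data sets, computed anew, with the same pattern of forming, breaking and order-changing bonds between the same elements make up its class.

Now look at what you are given. The reactant is a short chain with a carbonyl group at each end. At one end stands a formamide: C9 carries a hydrogen and a doubly bonded oxygen without a label, and it is joined to N4. N4 carries a hydrogen and a methylene group. That methylene links N4 to C8, the carbon of an aldehyde, which carries a hydrogen and the doubly bonded O1. So N4 and C8 stand two bonds apart, with the methylene between them.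

Take the formyl group next. C9 keeps its hydrogen and its unlabelled oxygen, and it exchanges its partner N4 for O1. The methylene group and the hydrogens on N4 and C8 stay where they are, and none of their bonds stands on the list of changes. At the saddle point the reacting atoms C8, N4, C9 and O1 form a ring of four atoms.

What is new in the product is an aziridine, a ring of three atoms closed by C8, the methylene and N4, and a formate ester on that ring. C8 now bears N4 and the ester oxygen O1, drawn with one definite configuration, and N4 bears its hydrogen inside the ring.

Geometries from B3LYP-D3(BJ)/def2-SVP; on them electronic energies in the gas phase, barriers from the minimum at the reactant end of the path. This step's barrier is 64.6 kcal/mol at M06-2X/def2-TZVP and 65.6 kcal/mol at ωB97M-V/def2-TZVP: it moves by +1.0 kcal/mol. For that change the class's median is -0.6 kcal/mol over 96 steps computed alike; eight of ten lie between -2.4 kcal/mol and +0.5 kcal/mol; this step lies over the upper end of that span. In eight of ten or more of these steps the class's median, added to the barrier at M06-2X/def2-TZVP, gave the barrier at ωB97M-V/def2-TZVP to within 1.8 kcal/mol: on a next step of the class computed alike allow for that much. For this step too the sum came within the allowance: 64.0 kcal/mol, 1.6 kcal/mol from its barrier at ωB97M-V/def2-TZVP; that allowance is the span's longer side: a step can lie beyond the nearer end of the span and within the allowance; taken as it is, the barrier at M06-2X/def2-TZVP misses that at ωB97M-V/def2-TZVP by 1.0 kcal/mol; this step is one of the 96 steps counted.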